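`O=[S@@:2]1[CH2:6][C:1](F)=[CH:4][CH2:9][O:8]1`

The bonds C6-S2 and C9-O8 have to break in `O=[S@@:2]1[CH2:6][C:1](F)=[CH:4][CH2:9][O:8]1>>O=[S:2]=[O:8].F[C:1](=[CH2:6])[CH:4]=[CH2:9]`: what is made in their place, and what stands on each side?

As drawn, from left to right, this step is a retro-hetero-Diels-Alder loss of sulfur dioxide from a sultine to a diene.

The reactant `O=[S@@:2]1[CH2:6][C:1](F)=[CH:4][CH2:9][O:8]1` is a six-membered ring running S2, C6, C1, C4, C9, O8 and back to S2. S2 is a stereocentre and carries a doubly bonded oxygen beyond its ring bonds to C6 and O8. C6 and C9 are methylene carbons, C4 bears one hydrogen, and C1 bears the fluorine. The ring double bond lies between C1 and C4. On the product side stand two molecules. One is sulfur dioxide, `O=[S:2]=[O:8]`, in which S2 holds two doubly bonded oxygens, O8 among them. The other is the fluorinated diene `[CH2:9]=[CH:4][C:1](=[CH2:6])F`, an open chain of C6, C1, C4 and C9. C6-C1 rises to a double bond, C4-C9 rises to a double bond, O8-S2 rises to a double bond, and C1-C4 drops to a single bond.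

One set of geometries, optimised at B3LYP-D3(BJ)/def2-SVP, serves both levels; the comparison is of electronic energies in the gas phase; reaction energies are differences between the separate, relaxed molecules of the two sides. This step's reaction energy is 10.0 kcal/mol at M06-2X/def2-TZVP and 7.6 kcal/mol at ωB97M-V/def2-TZVP, a shift of -2.4 kcal/mol. Within the class, over 326 counted steps, the shift has its median at -2.0 kcal/mol; -2.5 kcal/mol to -1.1 kcal/mol holds eight of ten; among those counted, this step lies inside that span. For a further step of this class, the reaction energy at ωB97M-V/def2-TZVP is estimated as the one at M06-2X/def2-TZVP less 2.0 kcal/mol, usually to within 0.9 kcal/mol, as far as that span reaches from the median; the margin is on the shift between the two levels alone, not on how accurate either level is. This step by the rule: 10.0 kcal/mol less 2.0 kcal/mol comes to 8.0 kcal/mol, against 7.6 kcal/mol at ωB97M-V/def2-TZVP, 0.4 kcal/mol away, inside the margin.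

How often such an estimate holds was counted on some computed cases of the class; for further cases it may hold less often.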